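The reactant is an open chain: a ketene whose inner carbon carries a methyl group and a secondary amine, and the nitrogen holds a two-carbon arm that ends in a hydroxyl group.

`C[C:6](=[C:9]=[O:7])[NH:3][CH2:5][CH2:1]O>>C/[C:6](=[C:9](\[O-:7])[CH2:1]O)[NH+:3]=[CH2:5]`

As drawn, the hydroxyl-bearing methylene leaves its neighbour in the arm and attaches to the ketene carbonyl carbon: C1-C5 breaks and C1-C9 forms. The product is drawn with an iminium nitrogen and an enolate oxygen.

Bond by bond, the Wiberg order (IAO basis, at B3LYP-D3(BJ)/def2-SVP) at the reactant end of the path, then at the transition state, then at the product end: C1-C9 0.00, 0.40, 0.96; C1-C5 0.99, 0.39, 0.00; C5-N3 1.01, 1.30, 1.48; C9-O7 2.01, 1.84, 1.66; C6-C9 1.66, 1.42, 1.19.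

C1 is the methylene that carries the hydroxyl group, and it is an end of both bonds, with C5 next to the nitrogen on one side and the ketene carbon C9 on the other. In the calculation, at the transition state C1-C5, which breaks, has gone through 61% of its change in bond order, the most among the bonds that form or break, and C1-C9, which forms, through 42%, the least.

C1-C9 and C1-C5 make up 52% and 48% of the stretching of the two forming and breaking bonds in the transition state's imaginary mode (570i cm-1): about even shares.

Atom by atom, the IAO charge, at B3LYP-D3(BJ)/def2-SVP, in e at the reactant end of the path, the transition state, the product end: N3 -0.36, -0.22, -0.08; C5 -0.13, -0.15, -0.28; C1 -0.04, -0.14, -0.08; C9 0.37, 0.28, 0.28; O7 -0.30, -0.38, -0.48; C6 -0.10, -0.09, -0.06.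

N3 is the amine nitrogen, bonded to a hydrogen, to the methyl-bearing carbon C6 and to the methylene C5. By the computed charges, the largest shift toward positive charge among the labelled atoms on the way to the transition state is N3's: 0.14 e. N3 sits next to the C1-C5 bond, joined to its C5 end, and it is no direct neighbour of C1 or C9.

Of the whole shift in charge on the labelled atoms about half lies before the transition state.

For the passage of the hydroxymethyl group from C5 to C9 the calculation finds a 57.2 kcal/mol barrier in electronic energy above the minimum at the reactant end of the path at ωB97M-V/def2-TZVP//B3LYP-D3(BJ)/def2-SVP in the gas phase.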